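`C=C(C)[N:3](N)[O:7][CH3:1]`

The bonds to watch are C1-N3 and C1-O7, and here is the reaction as drawn: `C=C(C)[N:3](N)[O:7][CH3:1]>>C=C(C)[N+:3](N)([O-:7])[CH3:1]`. In this step, as in every member of its class, a carbon-nitrogen bond forms and a carbon-oxygen bond breaks; the members are steps that start from one molecule, all from two public data sets and recomputed here. The sorting looks at the changing bonds and at which of them share an atom, at nothing beyond in the molecule; the members hold up to 10 non-hydrogen atoms.

What do you have on the left? You have one open-chain molecule, with no ring anywhere in it. Its centre is N3, a neutral nitrogen with three single bonds. One goes to an amino group, one to the central carbon of an isopropenyl group, and one to O7. And O7? It is a neutral oxygen with two single bonds, to N3 and to the methyl carbon C1. C1 therefore has a single non-hydrogen neighbour, and that neighbour is O7. Where does C1 end up? Look at the right-hand side: C1 is now bound to N3, the atom next to its old partner. C1-O7 breaks and C1-N3 forms in the same step. What is new in the product? N3 now bears four single bonds and a formal positive charge, and O7 bears one single bond and a formal negative charge.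

Geometries from B3LYP-D3(BJ)/def2-SVP; on them electronic energies in the gas phase, barriers from the minimum at the reactant end of the path. This step's barrier is 74.3 kcal/mol at M06-2X/def2-TZVP and 72.0 kcal/mol at ωB97M-V/def2-TZVP: it moves by -2.3 kcal/mol. In its class, 120 steps computed alike, the same change comes to -2.3 kcal/mol in the median and to between -3.1 kcal/mol and -0.2 kcal/mol in eight of ten: this step lies inside that span. What to allow for on a next step of this class computed alike: 2.1 kcal/mol around the barrier at M06-2X/def2-TZVP with the class's median added, as in eight of ten or more of these steps. This step's own barriers, 74.3 kcal/mol at M06-2X/def2-TZVP and 72.0 kcal/mol at ωB97M-V/def2-TZVP, differ by 2.3 kcal/mol; adding the median gives 72.0 kcal/mol and leaves 0.0 kcal/mol: within the allowance. This step is one of the 120 steps counted.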